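`N=[C:8](N)[NH2:3].[H]/[N:6]=[CH:7]/C(C)(C)C`

Which bonds between C7, N3, N6 and C8 have to be made and broken in `N=[C:8](N)[NH2:3].[H]/[N:6]=[CH:7]/C(C)(C)C>>[H]/N=[C:8](\N)[NH:6][CH:7](C(C)(C)C)[NH2:3]`, and what does the barrier of this step come to? This step is classed by the bonds that change in it: two carbon-nitrogen bonds form, a carbon-nitrogen bond breaks and a carbon-nitrogen double bond becomes a single bond; the other members are steps that start from two molecules, taken from a public data set and computed anew, that share this pattern. Of a structure only the changing bonds, and which of them have an atom in common, decide on membership; 10 non-hydrogen atoms is the largest member's size.

The left-hand molecule is guanidine: its central carbon C8 bears three nitrogens, an imino nitrogen with one hydrogen joined by a double bond, an unlabelled amino group, and N3, an amino group with two hydrogens. The right-hand molecule is an imine: N6 bears one hydrogen and stands in a double bond to C7, and C7 bears one hydrogen and a tert-butyl group. Both are drawn without formal charge. Each molecule brings one carbon-nitrogen bond to the reaction, C8-N3 from guanidine and C7-N6 from the imine. The C8-N3 bond breaks. The C7-N3 bond forms, and N3 now stands on the carbon of the imine. The N6-C8 bond forms, and the imine nitrogen now stands on the guanidine carbon at the site that N3 held. C7-N6 drops to a single bond. At the saddle point the reacting atoms form a ring of four atoms, in the order C7, N3, C8, N6. The product is one molecule whose new bonds are C7-N3 and N6-C8: C7 now bears N3, N6, a hydrogen and the tert-butyl group; N6 bears C7, C8 and a hydrogen; C8 bears N6, the imino nitrogen and the unlabelled amino group; N3 bears C7 and two hydrogens.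

The two barriers are taken from the separated molecules; one level serves throughout, B3LYP-D3(BJ)/def2-SVP, for geometries and harmonic frequencies too; free energies are for ideal gases at 1 atm each, 298.15 K; in this class two molecules meet at the saddle point. Zero-point energy, thermal enthalpy and entropy all change on the way up; the first two changes, and minus the temperature times the third, make the electronic barrier a free energy of activation. In free energy the barrier of this step reads 58.5 kcal/mol, in electronic energy 43.5 kcal/mol: they differ by the correction, +15.0 kcal/mol. +14.4 kcal/mol is the entropy term by itself: where two molecules moved and turned freely, one unit does so at the saddle point, and the rest has become vibration. Counted over 102 of the class's steps, the correction has a median of +13.9 kcal/mol; the middle four fifths reach from +12.0 kcal/mol to +15.1 kcal/mol; the step told here lies inside that range. For a further step of the class: its electronic barrier plus 13.9 kcal/mol, margin 1.9 kcal/mol: enough in at least four of five counted steps. For this step the sum is 57.4 kcal/mol, the computed barrier 58.5 kcal/mol: a gap of 1.1 kcal/mol, inside the margin.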